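Which bonds change when this amide turns into its isomer, and how high is the barrier of that step?

Start with what is drawn in `C=[C:2]([C:3](N)=[O:8])[CH:6](C)C>>C=[C:2]=[C:3](N)[O:8][CH:6](C)C`: the reacting atoms are C2, C3, O8 and C6. C2 is the inner carbon of a terminal double bond, with a methylene end on its far side. C3, one neighbour of C2, is the carbonyl carbon of a primary amide and bears an amino group and a double bond to O8. C6, the other neighbour of C2, is the central carbon of an isopropyl group and bears two methyl groups and one hydrogen.

In this step, as in every member of its class, a carbon-oxygen bond forms, a carbon-carbon bond breaks, a carbon-carbon single bond becomes a double bond and a carbon-oxygen double bond becomes a single bond; the members are steps that start from one molecule, all from two public data sets and recomputed here. Membership goes by the changing bonds and by which of them share an atom, not by what else the molecule bears; the largest member has 10 non-hydrogen atoms.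

The reactant is a single molecule, and in it O8 and C6 share no bond. Between the two structures, C6-O8 forms, which places the isopropyl group on the oxygen. C6-C2 breaks in the same step. C3-C2 rises to a double bond, and C3-O8 drops to a single bond. At the saddle point C2, C3, O8 and C6 form a ring of four atoms. The product `C=[C:2]=[C:3](N)[O:8][CH:6](C)C` is an allene, with C2 standing between two double bonds and with C3 bearing an isopropyl ether oxygen beside its amino group.

One level throughout, B3LYP-D3(BJ)/def2-SVP, gas phase, geometries and harmonic frequencies included; in this class one molecule passes through the saddle point; each barrier is taken from the minimum at the reactant end of the path. A barrier with zero-point energy is the electronic barrier plus the change in the energy that vibrations retain at absolute zero. This step's barrier: 97.4 kcal/mol in electronic energy, 94.2 kcal/mol with zero-point energy; the correction is -3.2 kcal/mol. Among 244 steps of this class the correction runs from -3.3 kcal/mol to -1.3 kcal/mol in four cases of five, with -2.4 kcal/mol as its median; the step told here lies inside that range. The rule to carry over: electronic barrier less 2.4 kcal/mol gives the barrier with zero-point energy, within 1.1 kcal/mol for at least four in five counted steps. What the median correction gives here, 95.0 kcal/mol, misses the computed 94.2 kcal/mol by 0.8 kcal/mol: inside the margin.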